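Notes to self on the fragmentation of `C#CC(=O)CO` into `C=C=C=O` and `C=O`. The forecaster pictured a retro-ene step on seeing the structures. It reasoned that the hydroxyl hydrogen would travel to the terminal alkyne carbon through a cyclic array while the bond between the carbonyl carbon and the carbinol carbon gave way.

Reading the drawing for myself, with labels: `O=[C:1]([C:8]#[CH:9])[CH2:2][OH:7]>>O=[C:1]=[C:8]=[CH2:9].[O:7]=[CH2:2]`. H7 sits on O7, O7 on C2, C2 on the carbonyl carbon C1, and C1 carries the alkyne C8-C9. In the products the former H7 is on C9. That means O7-H7 breaks, C9-H7 forms and C2-C1 breaks. The atoms H7, O7, C2, C1, C8 and C9 close a ring of six reacting atoms.

On the cost, the forecaster reasoned that the hydrogen would have to land on an alkyne carbon, so that a strong triple bond would need to be disturbed. It thought the linear alkyne would have to bend inward to close the array, which it judged to be geometrically awkward. The forecaster assumed that the products would gain no special stabilisation over the conjugated starting ketone, so it expected no pull from the energy of reaction. It expected the climb to exceed that of the classic fragmentations of alkenyl alcohols.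

On the geometry, the forecaster thought the hydrogen transfer would be the advanced component. It expected a clearly stretched bond from oxygen to hydrogen with the hydrogen roughly midway to its new carbon. The carbon-carbon bond should be elongated yet still partly bonded, in the forecaster's view. The forecaster concluded that this balance would place the transition state in the middle region of the path.

Now the calculation, geometry first. The starting minimum has O7-H7 measuring 0.97 Å at the reactant end of the path and C2-C1 measuring 1.53 Å. At the saddle point the hydroxyl bond is what I check next: the optimised structure has O7-H7 measuring 1.26 Å at the transition state. The forecast of 1.25 Å for O7-H7 was 0.01 Å too short, which counts as a hit. The other end of the transfer shows C9-H7 measuring 1.29 Å. The carbon-carbon bond comes out as C2-C1 measuring 1.93 Å. For this distance, the forecast of 2.05 Å for C2-C1 was 0.12 Å too long, which counts as a hit.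

What moves in the reaction coordinate? The saddle point has a single imaginary frequency of 1166i cm-1. Within that mode, O7-H7 makes up 54% of the stretching of the three forming and breaking bonds in the imaginary mode, and C9-H7 makes up 43% of the stretching of the three forming and breaking bonds in the imaginary mode. By the same count, C2-C1 makes up 3% of the stretching of the three forming and breaking bonds in the imaginary mode.

How far have the bonds come? A convention before anything else: by bond order is meant the Wiberg bond order in the IAO basis, by charge the IAO charge. The computed values are a bond order of 0.49 for C9-H7 at the transition state, a bond order of 0.40 for O7-H7 and a bond order of 0.47 for C2-C1. The bonds that only change their order show a bond order of 1.39 for O7-C2, a bond order of 1.35 for C1-C8 and a bond order of 2.15 for C8-C9. As progress, the three forming and breaking bonds have made 53% of their change in bond order on average. For the two ends of the hydrogen transfer, at the transition state, O7-H7 and C9-H7 are about equally far along. Along the whole route, along the path C9-H7 and C2-C1 change together, and the path runs in one stage. Regarding where the saddle point lies, the blind forecast that the transition state would be central holds: this is a central transition state.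

The charges on the travelling hydrogen: H7 with a charge of 0.34 e at the reactant end of the path and H7 with a charge of 0.25 e at the transition state.

Energies come at the end. The convention: unless something else is named, an energy here is an electronic energy at B3LYP-D3(BJ)/def2-SVP in the gas phase, and a barrier is counted from the minimum at the reactant end of the path. Between the two ends, the calculation gives a reaction energy of 11.0 kcal/mol in electronic energy between the minima at the two ends of the path at B3LYP-D3(BJ)/def2-SVP in the gas phase. Single points on the same structures yield a barrier of 44.7 kcal/mol in electronic energy above the minimum at the reactant end of the path at M06-2X/def2-TZVP//B3LYP-D3(BJ)/def2-SVP in the gas phase. The second such check returns a barrier of 44.8 kcal/mol in electronic energy above the minimum at the reactant end of the path at ωB97M-V/def2-TZVP//B3LYP-D3(BJ)/def2-SVP in the gas phase. The level of the geometry itself has a barrier of 35.3 kcal/mol in electronic energy above the minimum at the reactant end of the path at B3LYP-D3(BJ)/def2-SVP in the gas phase. The blind forecast of 47.0 kcal/mol for the barrier in electronic energy above the minimum at the reactant end of the path at B3LYP-D3(BJ)/def2-SVP in the gas phase was 11.7 kcal/mol too high.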